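I start where the forecaster started, with the drawing: `CCC/C(C)=[C:8]1\[CH2:3][C:2](=O)[O:5]1>>CCCC(C)=[C:8]=[O:5].O=[C:2]=[CH2:3]`. The forecaster thought of a four-membered lactone ring being cut across two bonds at once.

The step drawn here, read from left to right, is a [2+2] cycloreversion of a 4-alkylidene beta-lactone to two ketenes.

I read the ring for myself. It holds four atoms: C8, C3, C2 and O5. C2 carries the carbonyl oxygen. C8 carries the exocyclic double bond to the carbon with the methyl and propyl groups. Two bonds break: C3-C8 and C2-O5. What leaves? C3-C2 rises to a double bond. That gives ketene, `C=C=O`. O5-C8 rises to a double bond too. That gives the substituted ketene, `CCCC(C)=C=O`.

Now the reasoning from the structures alone. The forecaster reasoned that C2-O5 was the weaker and more polar of the two breaking bonds. It thought that stretching C2-O5 would put acylium-like positive character on C2. It judged that breaking C3-C8 alone would give a less stabilized, more biradical-like situation. It expected C2-O5 to be the longer of the two at the transition state. It also expected both bonds to be stretched far from their bonded lengths. The forecaster argued that two ring bonds would be traded for the pi bonds of two ketenes. It concluded that the step would be strongly uphill and that the barrier would be high. The forecaster inferred that a strongly uphill profile would give a late transition state resembling the products.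

I leave the drawing and open the calculation. I take one question at a time, and lengths come first.

The ring begins with C3-C8 at 1.51 Å at the reactant end of the path and C2-O5 at 1.39 Å.

I go to the top of the path next. The optimised structure has C3-C8 at 1.64 Å at the transition state. The forecast of 1.95 Å for C3-C8 came out 0.31 Å too long.

Now the other breaking bond. The same structure has C2-O5 at 2.46 Å. The forecast of 2.10 Å for C2-O5 came out 0.36 Å too short.

This structure is a true saddle point, with a single imaginary frequency of 256i cm-1. Which bond does that motion belong to? C2-O5 makes up 83% of the stretching of the two breaking bonds in the imaginary mode. C3-C8 makes up 17% of the stretching of the two breaking bonds in the imaginary mode.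

Next question: how far has each bond come? I need a measure for that. Bond orders are Wiberg bond orders in the IAO basis and charges are IAO charges, at B3LYP-D3(BJ)/def2-SVP. The breaking bonds show C3-C8 with a bond order of 0.73 at the transition state and C2-O5 with a bond order of 0.15. The other two ring bonds show C3-C2 with a bond order of 1.20 and O5-C8 with a bond order of 1.44. C3-C8 has made 27% of its change in bond order, and C2-O5 has made 86% of its change in bond order. On average the two breaking bonds stand at 56% of their change in bond order.

Where on the path does this structure stand? The blind forecast that the transition state would be late does not hold: the saddle point is central.

I want the sequence too. Along the path C2-O5 changes before C3-C8. For the pair I note a synchronicity of 0.48 at the transition state. The path has a single stage.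

The energies remain. Barriers are counted from the reactant at its lowest located minimum; unless something else is named they are given in electronic energy, in the gas phase, at ωB97M-V/def2-TZVP//B3LYP-D3(BJ)/def2-SVP. For the two sides, the calculation has a 31.5 kcal/mol reaction energy in electronic energy between the separate, relaxed molecules of the two sides at ωB97M-V/def2-TZVP//B3LYP-D3(BJ)/def2-SVP in the gas phase. For the step itself, it has a 54.8 kcal/mol barrier in electronic energy above the reactant at its lowest located minimum at ωB97M-V/def2-TZVP//B3LYP-D3(BJ)/def2-SVP in the gas phase. The blind forecast of 47.0 kcal/mol for the barrier in electronic energy above the reactant at its lowest located minimum at ωB97M-V/def2-TZVP//B3LYP-D3(BJ)/def2-SVP in the gas phase came out 7.8 kcal/mol too low.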